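`[CH2:2]=[N+:4]=[N-:9].O=[N+]([O-])/[CH:3]=[CH:7]/C1CC1>>O=[N+]([O-])[C@H:3]1[CH2:2][N:4]=[N:9][C@@H:7]1C1CC1`

`[CH2:2]=[N+:4]=[N-:9].CC/[CH:7]=[CH:3]/[N+](=O)[O-]>>CC[C@H:7]1[N:9]=[N:4][CH2:2][C@@H:3]1[N+](=O)[O-]`

One class holds both reactions shown: taken from left to right as drawn, either one is a 1,3-dipolar cycloaddition of a diazo compound to an alkene.

The cyclopropyl member and the ethyl member have the same diazo compound, `[CH2:2]=[N+:4]=[N-:9]`, on the left-hand side, with C2 as its carbon and N4 and N9 as its nitrogens. Its partner in each reaction is an alkene whose double bond joins C3 and C7, and C3 carries a nitro group. The right-hand side of each reaction is one molecule containing a ring of five atoms, which runs from C2 through C3, C7, N9 and N4 and back to C2. The right-hand side has two bonds that the left-hand side lacks: C2-C3 and N9-C7. C3-C7 drops to a single bond, and C2-N4 drops to a single bond. The positive formal charge drawn on N4 and the negative one drawn on N9 are gone from the right-hand side. One group is changed: the cyclopropyl member carries a cyclopropyl group on C7, and the ethyl member carries an ethyl group there. On the left-hand side this group sits on C7 as an alkene carbon; on the right-hand side it sits on C7 as a ring carbon bonded to C3 and N9. On each side, then, it stands on an atom whose bonds change.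

The same structures, those optimised at B3LYP-D3(BJ)/def2-SVP, are used at both levels; the reaction energies compared are electronic ones, for the gas phase; a reaction energy is, for both members, the difference between the separate, relaxed molecules of the two sides, left-hand side subtracted from right-hand side; lower means more negative or less positive, and a lower member is named only where the two differ by more than 1.0 kcal/mol.

At B3LYP-D3(BJ)/def2-SVP, -31.2 kcal/mol is computed as the reaction energy of the cyclopropyl member, -34.0 kcal/mol as that of the ethyl member: the ethyl member is lower in reaction energy by 2.8 kcal/mol.

For the reaction energy at ωB97M-V/def2-TZVP the calculation returns -37.3 kcal/mol for the cyclopropyl member and -39.3 kcal/mol for the ethyl member, so that the ethyl member lies 2.0 kcal/mol lower.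

Run the ethyl member's reaction forwards and the cyclopropyl member's backwards, on paper: the energy of that exchange is the ethyl member's reaction energy less the cyclopropyl member's.

The cyclopropyl member's reaction energy shifts by -6.1 kcal/mol between B3LYP-D3(BJ)/def2-SVP and ωB97M-V/def2-TZVP; the ethyl member's shifts by -5.3 kcal/mol; the difference was -2.8 kcal/mol and becomes -2.0 kcal/mol: a change of 0.8 kcal/mol.

In this class, where 132 pairs of 150 reactions are counted, this change of level shifts a reaction energy by 5.8 kcal/mol and the difference within a pair by 0.5 kcal/mol, median sizes; in eight pairs out of ten the difference changes by at most 1.3 kcal/mol; for the 92 pairs that can be ranked at B3LYP-D3(BJ)/def2-SVP, the ranking at ωB97M-V/def2-TZVP is the same in 77, reversed in none and too close to call in 15; this pair was itself counted.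

Looking ahead to the next pair of this class, no correction is applied: the difference at B3LYP-D3(BJ)/def2-SVP is taken over at ωB97M-V/def2-TZVP, and eight times out of ten that misses by 1.3 kcal/mol or less; of the 92 ranked pairs the ranking survives in 77; one reaction energy alone shifts by 5.8 kcal/mol in the median, at least double the 0.5 kcal/mol of a difference; the 1.3 kcal/mol reflects how the differences scatter, not how accurate either level is.

In this pair the difference changes by 0.8 kcal/mol, within the rule's 1.3 kcal/mol; the ranking is the same both times: the ethyl member lies lower at B3LYP-D3(BJ)/def2-SVP and at ωB97M-V/def2-TZVP.

How often such an estimate holds was counted on some computed cases of the class; for further cases it may hold less often.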